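Which groups sit on or next to the reacting atoms of `COc1ccc([C:1]#[N+:4][CH2-:9])cc1.CO[CH:5]=[CH2:8]>>COc1ccc([C:1]2=[N:4][CH2:9][C@@H:5](OC)[CH2:8]2)cc1`? On the left stand two molecules. In `[CH2-:9][N+:4]#[C:1]c1ccc(OC)cc1` the carbon C1 carries a benzene ring, and that ring bears a methoxy group at the para position. C1 is drawn triply bonded to N4, which has a formal plus charge. N4 is also joined to C9, a methylene end with a formal minus charge. In `[CH2:8]=[CH:5]OC` the two reacting carbons are joined by a double bond: C5 carries a methoxy group and one hydrogen, and C8 is a methylene end with two hydrogens.

As drawn, from left to right, this step is a 1,3-dipolar cycloaddition of a nitrile ylide to an alkene.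

Which bonds change between these atoms? Two bonds form, C1-C8 and C9-C5. C8-C5 drops to a single bond. No bond breaks as drawn.

What does the product look like? It is `COc1ccc([C:1]2=[N:4][CH2:9][C@@H:5](OC)[CH2:8]2)cc1`, with a five-membered ring made of C1, N4, C9, C5 and C8. The structure has no formal charges. C1 keeps its benzene ring with the methoxy group and is drawn doubly bonded to N4. N4 carries no group of its own, and its two neighbours are C1 and C9, the same two atoms as on the left. C9 and C8 are both methylene groups of the ring. C5 keeps its methoxy group and its hydrogen, and it is now a stereocentre, drawn in one configuration.

Which way round does the alkene add? The carbon with the methoxy group, C5, joins the methylene end of the ylide, C9. The methylene end of the alkene, C8, joins the carbon with the benzene ring, C1. In the ring, C8 therefore stands between C1 and C5, and C5 stands between C8 and C9. Each new bond links a carbon that bears a group to a carbon that bears hydrogens alone: C1-C8 has the benzene ring at C1, and C9-C5 has the methoxy group at C5.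

At B3LYP-D3(BJ)/def2-SVP in the gas phase: electronic energies, counted from the complex of the two partners; a bond's progress is the share made of its change in Wiberg bond order between the path's two ends. The step has a barrier of 14.2 kcal/mol and a reaction energy of -60.8 kcal/mol. The saddle point has C1-C8 at 2.37 Å (bond order 0.27) and C9-C5 at 2.44 Å (bond order 0.26). There the two forming bonds have come 27% of their way on the mean; in its class, 166 steps computed alike, the median is 23% and eight of ten lie between 17% and 27%: this step lies at the upper edge of that span. Cut in two at their median reaction energy, -61.9 kcal/mol, these steps part so: the more downhill half has its saddle points at a median of 22%, the other half at 24%: in this class the bonds have come less far at the saddle points of the more downhill steps; this step is of the less downhill half. Its class beside two others computed alike, in the order of their median reaction energies; each gives that median and the median of how far the bonds have come at the saddle points: this step's own class, 166 steps: -61.9 kcal/mol, 23%; 37 steps of the kind a transfer of two hydrogens from formic acid to an imine, drawn as one step: -17.3 kcal/mol, 50%; 46 steps of the kind a 1,3-shift of a silyl group from nitrogen to oxygen: +9.2 kcal/mol, 51%. For steps of this kind the more reliable ωB97M-V/def2-TZVP puts the reaction energy about 8 kcal/mol lower than B3LYP-D3(BJ)/def2-SVP does, which would make it about -69 kcal/mol for this step. At ωB97M-V/def2-TZVP the median reaction energy for this step's class would be about -70 kcal/mol in place of -61.9 kcal/mol.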